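I need the bonds that are made and broken in `Br[C@H:8]1[CH:3]=[CH:5][S:6]1>>Br/[CH:8]=[CH:3]/[CH:5]=[S:6]`. S6-C8 breaks. No two atoms become newly bonded. The ring on the left has four atoms: S6, C5, C3 and C8. Bromine is bonded to C8, and it stays there on the right. I commit to the rest of the drawn changes one at a time. C3-C8 rises to a double bond. C5-C3 drops to a single bond. S6-C5 rises to a double bond. The ring is gone, and an open chain ends in a carbon-sulfur double bond. As drawn, from left to right, this step is a four-electron ring opening of a 2H-thiete.

Now I fix the structures. The saddle point and the minima on both sides were optimised at B3LYP-D3(BJ)/def2-SVP. Each other level is a single point on those structures. How high is the barrier at the geometry's own level? What does each other level give? How far apart do those numbers stand?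

I need an energy convention now. Energies are given in electronic energy at B3LYP-D3(BJ)/def2-SVP in the gas phase and a barrier is counted from the reactant at its lowest located minimum, unless something else is named. For the ring opening, the calculation gives a barrier of 17.6 kcal/mol above the reactant at its lowest located minimum, in electronic energy at B3LYP-D3(BJ)/def2-SVP in the gas phase. I keep the structures and change the level. The next single point yields a barrier of 17.6 kcal/mol above the reactant at its lowest located minimum, in electronic energy at B3LYP/6-31G(d)//B3LYP-D3(BJ)/def2-SVP in the gas phase. The remaining single point yields a barrier of 21.1 kcal/mol above the reactant at its lowest located minimum, in electronic energy at PBE0-D3(BJ)/def2-SVP//B3LYP-D3(BJ)/def2-SVP in the gas phase.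

Now I turn to the open chain and ask what the whole step releases or costs. At the geometry's own level, I have a reaction energy of -11.1 kcal/mol between the reactant and the product, each at its lowest located minimum, in electronic energy at B3LYP-D3(BJ)/def2-SVP in the gas phase. Next comes a reaction energy of -12.3 kcal/mol between the reactant and the product, each at its lowest located minimum, in electronic energy at B3LYP/6-31G(d)//B3LYP-D3(BJ)/def2-SVP in the gas phase. Then I reach a reaction energy of -6.5 kcal/mol between the reactant and the product, each at its lowest located minimum, in electronic energy at PBE0-D3(BJ)/def2-SVP//B3LYP-D3(BJ)/def2-SVP in the gas phase.

I go back to the barrier and set each single point against the geometry's own level, in the same order. I begin with the first pair. In electronic energy in the gas phase, the change from B3LYP-D3(BJ)/def2-SVP to B3LYP/6-31G(d)//B3LYP-D3(BJ)/def2-SVP moves the barrier, counted from the reactant at its lowest located minimum, by 0.0 kcal/mol: the two values count as about the same. One pair remains. In electronic energy in the gas phase, the change from B3LYP-D3(BJ)/def2-SVP to PBE0-D3(BJ)/def2-SVP//B3LYP-D3(BJ)/def2-SVP raises the barrier, counted from the reactant at its lowest located minimum, by 3.5 kcal/mol.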